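Notes to self: start at the reactant end of the path, with the two partners as drawn and the whole step in view: `CC(=O)/[CH:1]=[N+:5](\C)[CH2-:7].C[C:8]([N+](=O)[O-])=[CH2:4]>>CC(=O)[C@@H:1]1[N:5](C)[CH2:7][C@@:8](C)([N+](=O)[O-])[CH2:4]1`. The step drawn here, read from left to right, is a 1,3-dipolar cycloaddition of an azomethine ylide to an alkene.

Read the left partner atom by atom. C1 carries one hydrogen and the acetyl group and is double-bonded to N5. N5 carries a methyl group and the formal positive charge. C7, the other neighbour of N5, is a methylene end with the formal negative charge. So the dipole runs C1, N5, C7, with N5 as its middle atom. The right partner is the alkene: C8 carries a methyl group and the nitro group and is double-bonded to C4, a methylene end.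

The labels say which ends meet: C1-C4 is one new bond, C7-C8 the other. As drawn, two bonds form and none breaks. C4-C8 drops to a single bond. On the product side the formal charges on N5 and C7 are gone, and N5 has three single bonds, to C1, C7 and its methyl group. The product is a ring of five atoms, one of them nitrogen, with two stereocentres. Going round it, the atoms run C1, N5, C7, C8, C4. The calculated path goes through an exo transition state, with the acetyl carbonyl group s-cis to the C1-N5 double bond.

Two conventions for these notes. Unless something else is named, an energy here is an electronic energy at B3LYP-D3(BJ)/def2-SVP in the gas phase and a barrier is counted from the complex of the two partners. Bond orders are Wiberg bond orders in the IAO basis.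

The atoms to watch along the path are C1 with C4 and C7 with C8: once 26% of the stretch of the path in which the bonds change lies behind, the electronic energy at B3LYP-D3(BJ)/def2-SVP in the gas phase has come to 2.3 kcal/mol above the complex of the two partners; C1-C4 measures 2.30 Å (bond order 0.30), C7-C8 measures 2.59 Å (0.16).

Where does the transition state lie? The transition state is reached at 30% of the stretch of the path in which the bonds change.

How high is the barrier? The calculation gives a barrier of 2.4 kcal/mol in electronic energy above the complex of the two partners at B3LYP-D3(BJ)/def2-SVP in the gas phase. Beside it stands a barrier of 3.6 kcal/mol in electronic energy above the complex of the two partners at ωB97M-V/def2-TZVP//B3LYP-D3(BJ)/def2-SVP in the gas phase.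

Is this transition state early or late? Early or late is judged here by the bond orders: on average the two forming bonds have come 24% of their way at the transition state (early under 40%, late over 60%), which makes it early; the place on the way, in per cent of the stretch, is a second measure. The path runs in one stage.

Then C1-C4 and C7-C8 again: once 77% of the stretch of the path in which the bonds change lies behind, the electronic energy at B3LYP-D3(BJ)/def2-SVP in the gas phase has come to 17.3 kcal/mol below the complex of the two partners; C1-C4 measures 1.68 Å (bond order 0.88), C7-C8 measures 2.04 Å (0.63).

At 77% of that stretch the path is not yet at its end: the energy there lies 21.6 kcal/mol above the minimum at the product end of the path. The step has a reaction energy that comes to -38.9 kcal/mol in electronic energy between the minima at the two ends of the path at B3LYP-D3(BJ)/def2-SVP in the gas phase. For steps of this kind the more reliable ωB97M-V/def2-TZVP puts the reaction energy about 9 kcal/mol lower than B3LYP-D3(BJ)/def2-SVP does, which would make it about -48 kcal/mol for this step.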